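Let's start with what you can read straight off the drawing. In the azimine `C/[N:6]=[N+:7](\C)[N-:5]C(=O)C(F)(F)F` three nitrogens form a chain: N6, N7, N5. N6 carries a methyl group and is double-bonded to N7. N7 carries another methyl group and is drawn with a formal plus. N5 is drawn with a formal minus and carries a carbonyl group, and that carbonyl carbon holds a trifluoromethyl group. Now the alkyne `CO[C:2]#[C:1]C`: you will find a methoxy group on C2 and a methyl group on C1. So each end of the triple bond has its own substituent, and so does each end of the nitrogen chain.

Put the two molecules side by side and you have the whole step: `C/[N:6]=[N+:7](\C)[N-:5]C(=O)C(F)(F)F.CO[C:2]#[C:1]C>>CO[C:2]1=[C:1](C)[N:5](C(=O)C(F)(F)F)[N:7](C)[N:6]1C`.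

The step drawn here, read from left to right, is a 1,3-dipolar cycloaddition of an azimine to an alkyne.

Read the right-hand side with me. N6 is now joined to C2 and N5 is joined to C1, so two bonds form and a ring of five atoms closes: N5, N7, N6, C2 and C1. N6-N7 drops to a single bond. C2-C1, a triple bond in the alkyne, is drawn as a double bond in the ring. C2 keeps its methoxy group, C1 its methyl group, N5 its carbonyl group, and N6 and N7 each keep a methyl group. The ring is drawn with neither a formal plus nor a formal minus.

You now know which atoms to follow. Two conventions come next, and then we walk the path from the reactant end.

The level is B3LYP-D3(BJ)/def2-SVP in the gas phase and the energies are given in electronic energy, unless something else is named; a barrier is counted from the complex of the two partners. Bond orders are Wiberg bond orders in the IAO basis and charges are IAO charges. The path runs in one stage.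

Keep your eye on N6-C2 and N5-C1: in the calculation, at 3% of the stretch of the path in which the bonds change the electronic energy at B3LYP-D3(BJ)/def2-SVP in the gas phase is 8.1 kcal/mol above the complex of the two partners, with N6-C2 at 2.46 Å (bond order 0.08), N5-C1 at 2.63 Å (0.05).

Where does the transition state lie? The transition state lies at 36% of the stretch of the path in which the bonds change. Judged by how far the bond changes have come, the transition state is early.

And how high does it stand? The calculation gives a 16.3 kcal/mol barrier in electronic energy above the complex of the two partners at B3LYP-D3(BJ)/def2-SVP in the gas phase, alongside a 20.2 kcal/mol barrier in electronic energy above the complex of the two partners at ωB97M-V/def2-TZVP//B3LYP-D3(BJ)/def2-SVP in the gas phase.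

Now cross the transition state and look again at N6-C2 and N5-C1: on the computed path, at 49% of the stretch of the path in which the bonds change the electronic energy at B3LYP-D3(BJ)/def2-SVP in the gas phase is 13.4 kcal/mol above the complex of the two partners, with N6-C2 at 1.88 Å (bond order 0.56), N5-C1 at 2.14 Å (0.41). At 49% of that stretch the path is not yet at its end: the energy there lies 67.9 kcal/mol above the minimum at the product end of the path. For the whole step the computed result is a -54.5 kcal/mol reaction energy in electronic energy between the minima at the two ends of the path at B3LYP-D3(BJ)/def2-SVP in the gas phase.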